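`O=[C:4]([CH:8]=[N+:7]=[N-:2])[CH2:1]Cc1cccc(Cl)c1`

Which of the bonds C1-C8, C1-C4 and C8-N7 are made and which are broken in `O=[C:4]([CH:8]=[N+:7]=[N-:2])[CH2:1]Cc1cccc(Cl)c1>>[N:2]#[N:7].O=[C:4]=[CH:8][CH2:1]Cc1cccc(Cl)c1`, and what is each molecule on the two sides? As drawn, from left to right, this step is a Wolff rearrangement. The answer: C1-C8 is the new bond on the product side, and C1-C4 and C8-N7 are gone from it. The reactant, `[N-:2]=[N+:7]=[CH:8][C:4](=O)[CH2:1]Cc1cccc(Cl)c1`, is a diazo ketone. Its carbonyl carbon C4 carries the oxygen, the methylene carbon C1 and the diazo carbon C8. C8 bears one hydrogen and a chain of two nitrogens: N7, with a formal positive charge, and terminal N2, with a formal negative charge. C1 carries a second methylene group, and that group bears a benzene ring with a chlorine meta to the chain. On the product side stand two molecules. One is dinitrogen, `[N:2]#[N:7]`, built from N7 and N2, and N7-N2 rises to a triple bond. The other is the ketene `O=[C:4]=[CH:8][CH2:1]Cc1cccc(Cl)c1`. C1 passes from C4 to C8, and C4-C8 rises to a double bond. In the ketene, C4 is bonded to the oxygen and C8 alone, and C8 bears its hydrogen and C1. A reaction energy is the difference between the separate, relaxed molecules of the two sides; the two levels differ in how the energy is computed, not in the structures: the geometries are those of B3LYP-D3(BJ)/def2-SVP; electronic energies in the gas phase are used throughout. This step's reaction energy is -20.7 kcal/mol at B3LYP-D3(BJ)/def2-SVP and -31.8 kcal/mol at ωB97M-V/def2-TZVP; that is a shift of -11.1 kcal/mol. Among the 110 steps counted for this class, the median shift is -11.2 kcal/mol and eight of ten fall between -12.1 kcal/mol and -10.9 kcal/mol; this step is among those counted and lies inside that span. As to a further step of the class, take 11.2 kcal/mol off its reaction energy at B3LYP-D3(BJ)/def2-SVP to estimate the one at ωB97M-V/def2-TZVP, with a margin of 0.9 kcal/mol, as far as that span reaches from the median; the margin tells how well the one level can stand in for the other in this class, not how accurate either is. For this step the rule yields -20.7 kcal/mol less 11.2 kcal/mol, that is -31.9 kcal/mol, against -31.8 kcal/mol at ωB97M-V/def2-TZVP; the two values lie 0.1 kcal/mol apart, inside the margin.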